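The methoxy member is drawn as `CO[c:3]1o[cH:4][cH:9][cH:7]1.FC[CH:2]=[O:8]>>CO[C@:3]12O[C@H:4]([CH:9]=[CH:7]1)[O:8][C@H:2]2CF`, and the ethyl member as `CC[c:3]1o[cH:4][cH:9][cH:7]1.FC[CH:2]=[O:8]>>CC[C@@:3]12O[C@@H:4]([CH:9]=[CH:7]1)[O:8][C@@H:2]2CF`. The two reactions differ in one group, the one on C3, a carbon of the five-membered ring that is bonded to the ring oxygen and to C7. The aldehyde partner is the same in both, with a fluoromethyl group on C2. As drawn, C3-C2 forms and C4-O8 forms, and C2-O8 drops to a single bond. The varied group therefore sits directly on an atom that gains a bond. Both members take the exo path, and the reacting atoms form a ring of six atoms at the transition state.

From the structures, the forecaster expected donation from the furan into the carbonyl to govern the reaction. The forecaster reasoned that a methoxy group on C3 would be a far stronger donor than an ethyl group. It thought that the methoxy oxygen would also help through lone-pair donation as C3 became tetrahedral. The forecaster judged that lost ground-state conjugation would damp this advantage without reversing it. The forecaster expected the methoxy member to have the lower barrier, and it guessed a size for the gap.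

Here the level is ωB97M-V/def2-TZVP//B3LYP-D3(BJ)/def2-SVP in the gas phase, energies are told in electronic energy and a barrier is measured from the separated molecules, save where something else is named. The blind forecast that the methoxy member would have the lower barrier does not hold: the barrier in electronic energy above the separated molecules at ωB97M-V/def2-TZVP//B3LYP-D3(BJ)/def2-SVP in the gas phase for the methoxy member, 23.4 kcal/mol, is higher than that for the ethyl member, 21.7 kcal/mol. On the size of the gap, the blind forecast of 2.5 kcal/mol for the gap by which the methoxy member would lie below the other, both barriers taken in electronic energy above the separated molecules at ωB97M-V/def2-TZVP//B3LYP-D3(BJ)/def2-SVP in the gas phase, came out 4.2 kcal/mol too large. Taken from the ethyl member to the methoxy member, the barrier in electronic energy above the separated molecules at ωB97M-V/def2-TZVP//B3LYP-D3(BJ)/def2-SVP in the gas phase of the methoxy member lies 1.7 kcal/mol above that of the ethyl member.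

The transition states come next, and by bond order is meant the Wiberg bond order in the IAO basis, by charge the IAO charge, at B3LYP-D3(BJ)/def2-SVP. The varied group stands on C3. The bond to ask about now is C3-C2, and the atoms at the other end of the new ring belong in the same view. The two members are about the same in the C3-C2 distance, the charge on C4 and the charge on O8, all at the transition state. The remaining new bond is C4-O8. In the optimised structures, C4-O8 at the transition state of the methoxy member, 1.95 Å, is shorter than that bond at the transition state of the ethyl member, 2.00 Å. On the substituted carbon itself, the charge on C3 at the transition state of the methoxy member, 0.35 e, is more positive than that at the transition state of the ethyl member, 0.17 e. As for the place of the saddle point on the path, the transition state is central in both members.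

At the end of the step, the reaction energy in electronic energy between the separate, relaxed molecules of the two sides at ωB97M-V/def2-TZVP//B3LYP-D3(BJ)/def2-SVP in the gas phase for the methoxy member, -3.6 kcal/mol, is lower than that for the ethyl member, -2.5 kcal/mol. Read at the level used for the geometries, the barrier in electronic energy above the separated molecules at B3LYP-D3(BJ)/def2-SVP in the gas phase for the ethyl member, 19.0 kcal/mol, is lower than that for the methoxy member, 20.2 kcal/mol.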